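Notes to self, starting from the drawing: `C[C:4](=[O:8])[SiH2:9]c1ccc(Cl)cc1>>C[C:4][O:8][SiH2:9]c1ccc(Cl)cc1`. On the left, C4 is a carbonyl carbon with three neighbours: a methyl group, O8 through a double bond and Si9 through a single bond. O8 is bound to C4 alone. Si9 has four neighbours: C4, two hydrogens and a para-chlorophenyl group. As drawn, from left to right, this step is a 1,2-shift of silicon from carbon to oxygen in an acylsilane.

The benzene ring has six carbons, with the chlorine on the carbon opposite the one that carries silicon. Neither formula side carries a formal charge, and nothing enters or leaves: one molecule goes in and one isomer comes out, with the same atoms. All the changes lie among C4, O8 and Si9. The methyl group, the aryl group and the two hydrogens on silicon keep their bonds and stay on the atoms that bear them in the reactant.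

Three things happen to those atoms. Si9-C4 breaks. Si9-O8 forms. C4-O8 drops to a single bond.

The product is `C[C:4][O:8][SiH2:9]c1ccc(Cl)cc1`. New in it is the Si9-O8 bond, and O8 now bridges C4 and Si9. Si9 bears O8, the aryl group and its two hydrogens. C4 bears just the methyl group and O8, with two bonds drawn, no hydrogen and no formal charge, which makes it a carbene carbon as drawn.

Barriers from the reactant at its lowest located minimum, in electronic energy, in the gas phase, on geometries optimised at B3LYP-D3(BJ)/def2-SVP. This step's barrier reads 27.3 kcal/mol at M06-2X/def2-TZVP and 27.1 kcal/mol at ωB97M-V/def2-TZVP, a move by -0.2 kcal/mol. That move has a median of -0.2 kcal/mol in its class (43 steps computed alike) and runs from -0.5 kcal/mol to 0.0 kcal/mol in eight of ten: this step lies inside that span. Between M06-2X/def2-TZVP and ωB97M-V/def2-TZVP the class's median move is small, -0.2 kcal/mol: on a next step of this class computed alike it is the allowance that counts: 0.3 kcal/mol around the barrier at M06-2X/def2-TZVP with the median added, as in eight of ten or more of these steps. For this step the sum is 27.1 kcal/mol and the barrier at ωB97M-V/def2-TZVP 27.1 kcal/mol: 0.0 kcal/mol apart, within the allowance; taken as it is, the barrier at M06-2X/def2-TZVP misses that at ωB97M-V/def2-TZVP by 0.2 kcal/mol; this step is itself among the 43 steps counted.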